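Let us begin with what the forecaster could see: the structures and the bonds that change, and none of the calculation's numbers. We put the same drawing on the board: `C(CCCN)[N:7]([C@H]1CCCc2cccnc21)Cc1n(C)ccn1.N(C)C(=O)[CH2:4][Cl:2]>>CNC(=O)[CH2:4][N@+:7](CCCCN)(Cc1nccn1C)[C@H]1CCCc2cccnc21.[Cl-:2]`. What happens here is a displacement of halide from an alkyl halide by a tertiary amine.

Let us read the left side slowly. In the substrate, N7 bears three carbon groups. One is a four-carbon chain ending in a primary amino group, one is a methylene on a methylated imidazole ring, and one is a ring carbon of a six-membered ring fused to a pyridine. The chloroacetamide offers C4, a methylene between the amide carbonyl and Cl2. On the right, N7-C4 has formed and C4-Cl2 has broken. N7 now bears four carbon groups and a positive formal charge, and chloride stands apart as an ion.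

From these structures the forecaster reasoned that separating charge would be the main cost. It reasoned that the carbonyl beside C4 should make that carbon more reactive than a simple alkyl chloride. The amide hydrogen should also help the departing chloride, in the forecaster's view. Against this, the forecaster judged that forming a quaternary centre at N7 would carry a real penalty from its three groups. That penalty should hold N7 somewhat farther from C4 than in a small amine, and it should keep the new bond from becoming very short. The forecaster also expected C4-Cl2 to be clearly stretched at the saddle point. The forecaster concluded with one figure for the barrier and one length for each changing bond.

We leave those three entries on the board and turn to the calculation. A neural network potential named OrbMol v2 provided the energies and geometries. For the energies we keep one convention: the zero is the two partners' complex, with gas-phase free energy (298 K and 1 atm, low modes after Grimme), where nothing else is named. The climb for this step comes out as a 35.3 kcal/mol barrier. The blind forecast of 25.0 kcal/mol for the barrier turned out 10.3 kcal/mol too low. One initial conformer stands behind the barrier.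

Now we look at the saddle point itself. GFN2-xTB supplied charges and Wiberg bond orders. Here we find N7-C4 with a bond order of 0.35 at the saddle point and C4-Cl2 with a bond order of 0.50. Next we ask about the two partners: the substrate has given up charge at the saddle point, and the chloroacetamide has taken up charge at the saddle point.

Let us finish with the distances, one bond at a time. The reactant side shows C4-Cl2 measuring 1.79 Å in the path's first minimum, and the saddle point shows C4-Cl2 of length 2.32 Å in the transition structure. The forecast of 2.40 Å for C4-Cl2 lay 0.08 Å too long. The product side shows N7-C4 measuring 1.52 Å at the product end, and the saddle point shows N7-C4 measuring 2.08 Å at the transition state. The forecast of 2.02 Å for N7-C4 came out 0.06 Å too short. The potential mimics ωB97M-V in def2-TZVPD.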